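Look at the alcohol first. In `C#[C:7][CH:5](C)[OH:1]`, C5 carries a methyl group, a hydrogen, the hydroxyl oxygen O1 and the ethynyl group through C7, and H1 is the hydroxyl hydrogen. Its partner is carbon dioxide, `O=[C:8]=[O:4]`, with C8 at the centre and O4 as one of the two oxygens. The step as drawn is `C#[C:7][CH:5](C)[OH:1].O=[C:8]=[O:4]>>C[CH:5]=[O:1].C#[C:7][C:8](=O)[OH:4]`.

What must change? Two bonds form, C8-C7 and O4-H1, and two break, C5-C7 and O1-H1. C5-O1 rises to a double bond, and C8-O4 drops to a single bond. You can read the whole exchange from the drawing: the ethynyl group passes from C5 to C8, and H1 passes from O1 to O4. At the saddle point, the reacting atoms form a ring of six atoms. The saddle point and the minima on both sides were optimised at B3LYP-D3(BJ)/def2-SVP, and each other level you meet below is a single point on those geometries.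

How high is the barrier, then, and what reaction energy comes with it? And how far do those numbers differ from level to level? The level is B3LYP-D3(BJ)/def2-SVP in the gas phase and the energies are given in electronic energy, unless something else is named; a barrier is counted from the separated molecules. The calculation finds a barrier in electronic energy above the separated molecules at B3LYP-D3(BJ)/def2-SVP in the gas phase that comes to 46.4 kcal/mol. Beside it stands a 20.5 kcal/mol reaction energy in electronic energy between the separate, relaxed molecules of the two sides at B3LYP-D3(BJ)/def2-SVP in the gas phase.

What do you get with the dispersion term left out? You get a barrier in electronic energy above the separated molecules at B3LYP/def2-SVP//B3LYP-D3(BJ)/def2-SVP in the gas phase that comes to 50.6 kcal/mol. Alongside comes a 19.6 kcal/mol reaction energy in electronic energy between the separate, relaxed molecules of the two sides at B3LYP/def2-SVP//B3LYP-D3(BJ)/def2-SVP in the gas phase. At B3LYP-D3(BJ)/def2-SVP, in electronic energy, the D3(BJ) dispersion term lowers the barrier, counted from the separated molecules, by 4.2 kcal/mol.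

Now take another functional and another basis set. What comes out? You get a barrier in electronic energy above the separated molecules at M06-2X/def2-TZVP//B3LYP-D3(BJ)/def2-SVP in the gas phase that comes to 56.4 kcal/mol. With it stands a 24.4 kcal/mol reaction energy in electronic energy between the separate, relaxed molecules of the two sides at M06-2X/def2-TZVP//B3LYP-D3(BJ)/def2-SVP in the gas phase. In electronic energy in the gas phase, the change from B3LYP-D3(BJ)/def2-SVP to M06-2X/def2-TZVP//B3LYP-D3(BJ)/def2-SVP raises the barrier, counted from the separated molecules, by 10.0 kcal/mol.

One more functional remains, on that same basis set. What does it give you? On the same geometries you get a barrier in electronic energy above the separated molecules at ωB97M-V/def2-TZVP//B3LYP-D3(BJ)/def2-SVP in the gas phase that comes to 56.5 kcal/mol. Next to it you have a 23.2 kcal/mol reaction energy in electronic energy between the separate, relaxed molecules of the two sides at ωB97M-V/def2-TZVP//B3LYP-D3(BJ)/def2-SVP in the gas phase. In electronic energy in the gas phase, the change from B3LYP-D3(BJ)/def2-SVP to ωB97M-V/def2-TZVP//B3LYP-D3(BJ)/def2-SVP raises the barrier, counted from the separated molecules, by 10.1 kcal/mol.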